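Notes to self on one cycloaddition, forecast against calculation. What the forecaster could see: the drawn structures, the list of bonds that change, the level and the medium. What it lacked: every computed number, every geometry, every energy.

The structures as drawn. Partner A is `[CH2:1]=[CH:5][C:8](=[CH2:3])C(F)(F)F`, which bears C1, C3, C5 and C8, and partner B is `[CH2:9]=[CH:2][N+](=O)[O-]`, which bears C2 and C9. In partner A the four labelled carbons run C1, C5, C8, C3, with a double bond at each end of the chain and the trifluoromethyl group on the inner carbon C8. In partner B the nitro group stands on C2, and C9 is a plain methylene end. The whole reaction is `FC(F)(F)[C:8]([CH:5]=[CH2:1])=[CH2:3].O=[N+]([O-])[CH:2]=[CH2:9]>>O=[N+]([O-])[C@@H:2]1[CH2:3][C:8](C(F)(F)F)=[CH:5][CH2:1][CH2:9]1`. C1-C9 forms and C3-C2 forms, so a cyclohexene ring closes. C5-C8 rises to a double bond. C1-C5 drops to a single bond, and the same goes for C8-C3 and C9-C2, each of which drops to a single bond. In the product the nitro group ends up on the ring carbon next to C3.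

Now the forecast, retold briefly. The forecaster reasoned that the nitro group pulls electrons out of the double bond of partner B, so that the unsubstituted end would be the electrophilic carbon. It expected that end to engage the chain of partner A tightly, and it expected the nitro-bearing carbon to stay away until charge had been handed over. For the two new bonds it therefore guessed unequal lengths at the saddle point, with C1-C9 expected as the tight contact and C3-C2 expected as the long one. The forecaster thought that the trifluoromethyl group would make partner A a poorer giver of electrons, which should raise the barrier and should push the two bonds further apart in length. On the position of the saddle point the forecaster argued that one developed bond and one undeveloped bond should average out, so it guessed a central transition state. For the barrier the forecaster pictured a deactivated partner A meeting an activated partner B, with a penalty expected from bringing two molecules into one.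

On to the calculation, starting with geometry. The reacting atoms form a ring of six atoms at the saddle point, in the endo arrangement, and the path has a single stage. The optimised saddle point has a single imaginary frequency of 442i cm-1. In it I find C1-C9 at 2.18 Å at the transition state. For this contact, the forecast of 2.12 Å for C1-C9 is 0.06 Å shorter than the calculated value and counts as a hit. The other new bond comes out as C3-C2 at 2.40 Å. The forecast of 2.62 Å for C3-C2 is 0.22 Å longer than the calculated value. For reference, the finished ring has C1-C9 at 1.53 Å at the product end of the path and C3-C2 at 1.52 Å.

Next question: how far have the bonds come at that point? A convention for my later self: the bond orders are of Wiberg's kind, in the IAO basis and the charges are IAO charges, at B3LYP-D3(BJ)/def2-SVP. The analysis gives C1-C9 with a bond order of 0.38 at the transition state and C3-C2 with a bond order of 0.26. Among the old pi bonds there is C1-C5 with a bond order of 1.52, C8-C3 with a bond order of 1.55 and C9-C2 with a bond order of 1.51, and the coming double bond is C5-C8 with a bond order of 1.30. As a percentage, on average the two forming bonds stand at 31% of their change in bond order. Where that puts the saddle point on the path: the blind forecast that the transition state would be central does not hold: the saddle point is early.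

Charge flow and orbitals, noted for completeness. By the charges, partner A has given up 0.10 e of charge at the transition state. On the frontier orbitals, the gap from the HOMO of partner A to the LUMO of partner B at B3LYP-D3(BJ)/def2-SVP, 4.5 eV, is smaller than the gap from the HOMO of partner B to the LUMO of partner A at B3LYP-D3(BJ)/def2-SVP, 6.6 eV.

Finally the energies. Convention, once: barriers are counted from the separated molecules; unless something else is named they are given in free energy (harmonic, 1 M), in the gas phase, at PBE0-D3(BJ)/def2-TZVP//B3LYP-D3(BJ)/def2-SVP. The ring closure comes with a reaction energy of -40.0 kcal/mol in free energy (harmonic, 1 M) between the separate, relaxed molecules of the two sides at PBE0-D3(BJ)/def2-TZVP//B3LYP-D3(BJ)/def2-SVP in the gas phase. The medium matters this much: going from the gas phase to a conductor-like polarizable continuum model of acetonitrile at B3LYP-D3(BJ)/def2-SVP, in electronic energy, lowers the barrier, counted from the separated molecules, by 1.7 kcal/mol. The functional is worth noting too, and two other single-point treatments give a 27.1 kcal/mol barrier in free energy (harmonic, 1 M) above the separated molecules at M06-2X/def2-TZVP//B3LYP-D3(BJ)/def2-SVP in the gas phase and a 29.4 kcal/mol barrier in free energy (harmonic, 1 M) above the separated molecules at ωB97X-D/def2-TZVP//B3LYP-D3(BJ)/def2-SVP in the gas phase. At the reference treatment the climb comes out as a 22.9 kcal/mol barrier in free energy (harmonic, 1 M) above the separated molecules at PBE0-D3(BJ)/def2-TZVP//B3LYP-D3(BJ)/def2-SVP in the gas phase. Against that number, the blind forecast of 28.0 kcal/mol for the barrier in free energy (harmonic, 1 M) above the separated molecules at PBE0-D3(BJ)/def2-TZVP//B3LYP-D3(BJ)/def2-SVP in the gas phase lies 5.1 kcal/mol over the calculated value.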